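The starting molecule is `NOCC(N)N`, with labels `N[CH:3](N)[CH2:8][O:9][NH2:7]`. C3 is a carbon that bears two amino groups, one hydrogen and the methylene carbon C8. C8 is joined to the oxygen O9, and O9 to the nitrogen N7, which carries two hydrogens, H7 among them. The chain C3, C8, O9, N7, H7 thus leads from the carbon with the two amino groups to a hydrogen at the other end of the molecule.

Which bonds must change? The drawn products are `N[CH2:3]N` and `[H]/[N:7]=[O+:9]/[CH2-:8]`. C3-C8 breaks, N7-H7 breaks, and C3-H7 forms. The carbon with its two amino groups leaves with H7 as a saturated molecule. The remaining fragment of three heavy atoms is drawn with a negative formal charge on C8, a positive one on O9 and a double bond from O9 to N7.

What would one expect from these structures alone? The forecaster judged the charged fragment to lack any stabilisation, so it expected the product side to lie high above the reactant. From this the forecaster concluded that the transition state should be late and that the barrier should exceed that of an ordinary hydrogen shift. The forecaster reasoned that the lone pairs of the two amino nitrogens would buffer whatever open character arises at C3, so that stretching C3-C8 should be cheap and should come before the change of N7-H7. It thought that the strongly bound H7 would move only once C3 could accept it. The forecaster therefore pictured a path in two stages through one saddle, with the carbon-carbon bond lengthening in the first stage and with H7 expected to cross in the second.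

Now the path itself, from the reactant end. Two conventions are needed: what follows is electronic energy at B3LYP-D3(BJ)/def2-SVP in the gas phase wherever nothing else is named, with each barrier counted from the minimum at the reactant end of the path, and the charges are IAO charges and the bond orders are of Wiberg's kind, in the IAO basis.

Where do the three bonds stand on the way up? What there is to look at is the carbon-carbon distance and the position of H7 between its two partners: 27% into the stretch of the path in which the bonds change, the electronic energy at B3LYP-D3(BJ)/def2-SVP in the gas phase stands at 59.1 kcal/mol above the minimum at the reactant end of the path; C3-H7 is 1.91 Å long (bond order 0.05), C3-C8 is 2.24 Å long (0.69), N7-H7 is 1.02 Å long (0.86).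

The next thing to look at is the top of the path, again with H7 and its distances to N7 and to C3 in view. There, 66% into that stretch the energy stands at 82.4 kcal/mol; C3-H7 is 1.43 Å long (bond order 0.41), C3-C8 is 2.62 Å long (0.29), N7-H7 is 1.27 Å long (0.50).

Where does the saddle lie? The transition state comes at 66% of the stretch of the path in which the bonds change. On its character, the blind forecast that the transition state would be late does not hold: judged by how far the bond changes have come, the transition state is central.

How high is the climb? The calculation finds a barrier of 82.4 kcal/mol in electronic energy above the minimum at the reactant end of the path at B3LYP-D3(BJ)/def2-SVP in the gas phase. With the second functional on the same geometries it comes out as a barrier of 92.7 kcal/mol in electronic energy above the minimum at the reactant end of the path at ωB97M-V/def2-TZVP//B3LYP-D3(BJ)/def2-SVP in the gas phase. For the height, the blind forecast of 62.0 kcal/mol for the barrier in electronic energy above the minimum at the reactant end of the path at B3LYP-D3(BJ)/def2-SVP in the gas phase came out 20.4 kcal/mol too low.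

Do the two bonds to H7 change one by one? In the calculation, along the path N7-H7 and C3-H7 change together.

And the carbon-carbon bond against the bond from nitrogen to H7? The blind forecast that C3-C8 would change before N7-H7 along the path has the numbers leaning in its favour: they put C3-C8 ahead, though not by enough on every measure for a firm call.

What remains is the shape of the whole course. The forecast that the path would run in two stages does not hold: the path runs in one stage.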